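Where on its path does the saddle point of `C/[N+:8]([CH2-:1])=[CH:9]/C#N.C[C:7](C#N)=[CH2:6]>>C[N:8]1[CH2:1][CH2:6][C@:7](C)(C#N)[C@@H:9]1C#N` lie, and where does that place it among the steps of its class?

Start with the bonds that have to be made and broken. Two new bonds form, C9-C7 and C1-C6, and they tie the two molecules to each other at both of their reacting ends. C7-C6, the double bond of the alkene, drops to a single bond, and so does N8-C9, the drawn double bond of the ylide. No bond breaks outright, so the two molecules end up as one. As drawn, from left to right, this step is a 1,3-dipolar cycloaddition of an azomethine ylide to an alkene.

Now take the molecules one at a time and see what stands at the reacting atoms. The azomethine ylide, with its labels, is `C/[N+:8]([CH2-:1])=[CH:9]/C#N`. Its central atom N8 carries the formal positive charge and a methyl group. C1 is a methylene end, bonded to N8, and it carries the formal negative charge. C9 is the other end, joined to N8 by the drawn double bond, and it bears one hydrogen and a cyano group.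

The alkene is `C[C:7](C#N)=[CH2:6]`. C6 is its unsubstituted end, a methylene carbon with two hydrogens. C7 is the substituted end, and it bears a methyl group and a cyano group.

Put the two side by side. The new bond C1-C6 joins two methylene carbons. The new bond C9-C7 joins two carbons that each bear a cyano group.

The product is `C[N:8]1[CH2:1][CH2:6][C@:7](C)(C#N)[C@@H:9]1C#N`, a saturated five-membered ring with one nitrogen in it. The ylide brings three ring atoms, C1, N8 and C9, and the alkene brings two, C6 and C7. Going round the ring, one meets N8, C1, C6, C7, C9 and then N8 again. N8 keeps its methyl group, and the drawn product has no formal charges. C1 and C6 are both methylene carbons of the ring. C7 has become a ring carbon with a methyl group and a cyano group, and its neighbour C9 has a hydrogen and a cyano group, so the two cyano groups sit on adjacent ring carbons. Both C7 and C9 are stereocentres as drawn. The transition state of this step has the exo shape.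

A bond's progress is the share made of its change in Wiberg bond order from end to end of the path; the energies, electronic, in the gas phase, at B3LYP-D3(BJ)/def2-SVP, count from the complex of the two partners. This step's barrier is 9.6 kcal/mol and its reaction energy -36.5 kcal/mol. The saddle point in numbers: C9-C7 2.75 Å (bond order 0.17) and C1-C6 2.24 Å (bond order 0.34). There the two forming bonds have come 26% of their way on the mean; in its class, 258 steps computed alike, the median is 27% and eight of ten lie between 20% and 30%: this step lies inside that span. Of these steps the half with a reaction energy of -43.0 kcal/mol or under has its saddle points at a median of 26%, the other half at 27%: within a point of each other: in this class the two halves do not part; this step is of the less downhill half. Beside two other classes computed alike, from the most downhill on, each with its median reaction energy and the median of how far the bonds have come at its saddle points: this step's own class, 258 steps: -43.0 kcal/mol, 27%; 165 steps of the kind a hetero-Diels-Alder reaction of a heterodiene with an alkene: -29.0 kcal/mol, 35%; 210 steps of the kind a Diels-Alder reaction of an azine with an alkene: -7.0 kcal/mol, 42%. Eight of ten or more of the steps of this step's class keep within 7 points of its median; allow for as much on a next step of the class. For steps of this kind the more reliable ωB97M-V/def2-TZVP puts the reaction energy about 9 kcal/mol lower than B3LYP-D3(BJ)/def2-SVP does, which would make it about -46 kcal/mol for this step. At ωB97M-V/def2-TZVP the median reaction energy for this step's class would be about -52 kcal/mol in place of -43.0 kcal/mol. At ωB97M-V/def2-TZVP the median reaction energy for the Diels-Alder reaction of an azine with an alkene would be about -13 kcal/mol in place of -7.0 kcal/mol.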